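`C[c:7]1[cH:3][cH:5]c(=O)o[cH:2]1.CC(C)(C)[C:4]#[CH:6]>>CC(C)(C)[C:4]1=[CH:6][C@@H:5]2C(=O)O[C@H:2]1[C:7](C)=[CH:3]2`

`C[c:7]1[cH:3][cH:5]c(=O)o[cH:2]1.c1coc([C:4]#[CH:6])c1>>C[C:7]1=[CH:3][C@@H:5]2C(=O)O[C@H:2]1[C:4](c1ccco1)=[CH:6]2`

The two reactions drawn here belong to one class: read from left to right, each is a Diels-Alder reaction of a 2-pyrone with an alkyne.

The single change between the two structures is the group on C4 of the alkyne: the tert-butyl member carries a tert-butyl group there, a quaternary carbon with three methyl groups, and the 2-furyl member carries a 2-furyl group, a five-membered ring with one oxygen, attached through the carbon next to that oxygen. The other partner is the same pyrone in both members, a six-membered unsaturated lactone ring with one methyl group. Its ring runs from C2 through C7, C3, C5, the carbonyl carbon and the ring oxygen back to C2, and the methyl group sits on C7. Each alkyne is terminal, with a hydrogen on C6. In both members two bonds form, C5-C6 and C2-C4, and no bond breaks as drawn. Within the pyrone, C5-C3 drops to a single bond, C7-C2 drops to a single bond, and C3-C7 rises to a double bond. C6-C4, a triple bond in the alkyne, is a double bond in the product. The varied group therefore stands directly on a reacting atom, C4, which gains the new bond to C2. Each product is a bicyclic lactone with C2 and C5 as bridgeheads, joined by three bridges: the C4 and C6 alkene bearing the varied group, the C7 and C3 alkene bearing the methyl group, and the lactone unit of carbonyl carbon and ring oxygen.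

For either member a barrier is the height above the separated molecules; the energies at both levels rest on the geometries optimised at B3LYP-D3(BJ)/def2-SVP; electronic energy and the gas phase apply to every barrier here; which barrier is the lower is said only for gaps over 1.0 kcal/mol.

For the tert-butyl member the barrier at B3LYP-D3(BJ)/def2-SVP is 19.7 kcal/mol, for the 2-furyl member it is 16.4 kcal/mol, a gap of 3.3 kcal/mol with the 2-furyl member as the lower.

At ωB97M-V/def2-TZVP the barrier is 23.7 kcal/mol for the tert-butyl member and 21.0 kcal/mol for the 2-furyl member, a gap of 2.7 kcal/mol with the 2-furyl member as the lower.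

Going from B3LYP-D3(BJ)/def2-SVP to ωB97M-V/def2-TZVP, the barrier of the tert-butyl member moves by +4.0 kcal/mol, that of the 2-furyl member by +4.6 kcal/mol: the gap (the 2-furyl member's barrier less the tert-butyl member's) goes from -3.3 kcal/mol to -2.7 kcal/mol and so moves by 0.6 kcal/mol.

Taking the counted pairs of the class together, 533 pairs of 315 reactions, a single barrier moves by a median of 4.6 kcal/mol, the gap of a pair by a median of 0.6 kcal/mol, signs left aside; eight of ten gaps stay within 1.4 kcal/mol; counted over the 344 pairs whose gap is called at B3LYP-D3(BJ)/def2-SVP: the same order at ωB97M-V/def2-TZVP in 251, the other order in 14, too close to call in 79; this pair is one of those counted.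

Should a further pair of this class come up, carry the gap over from B3LYP-D3(BJ)/def2-SVP to ωB97M-V/def2-TZVP unchanged and allow 1.4 kcal/mol, which covers eight cases of ten; a barrier by itself moves by 4.6 kcal/mol in the median, at least twice as far as a gap (0.6 kcal/mol); these numbers leave aside how near either level comes to the truth.

Worked on this pair: a move of 0.6 kcal/mol, within the allowance of 1.4 kcal/mol; and the order stands: the lower barrier is the 2-furyl member's at B3LYP-D3(BJ)/def2-SVP and at ωB97M-V/def2-TZVP.

How often such an estimate holds was counted on some computed cases of the class; for further cases it may hold less often.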